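On seeing the structures, the forecaster thought of a shift of the formyl group from carbon to nitrogen. The reactant is `[H]/N=C(/C)C(C)(C)C=O`, drawn with labels as `[H]/[N:4]=[C:8](/C)[C:3](C)(C)[CH:1]=O`, and the product is `C[C:8](=[C:3](C)C)[NH:4][CH:1]=O`. In the reactant the formyl carbon C1 is bonded to C3, a carbon that also bears two methyl groups and C8, and C8 is doubly bonded to N4. In the product C1 is bonded to N4. Between the two drawings C3-C1 breaks and N4-C1 forms. N4-C8 drops to a single bond, and C8-C3 rises to a double bond. The four reacting atoms C1, C3, C8 and N4 close a ring of four atoms at the transition state.

The forecaster pictured C1 as a bridge between the carbon that it leaves and the nitrogen that it joins. It reasoned that the carbonyl carbon could take up electron density from the nitrogen lone pair while its old bond is partly kept. The forecaster argued that the transfer would therefore need no full dissociation. A ring of four atoms was expected to be costly, and the nitrogen would have to bend toward C1. The forecaster concluded that the barrier should be that of a unimolecular rearrangement that breaks a carbon-carbon single bond, and it thought that the nucleophilic nitrogen and a more stable product would take something off it. The product was expected to be the more stable side, which should put the transition state somewhat toward the reactant side. The forecaster reasoned that the bridging geometry would nonetheless make both partial bonds long and alike, and it expected the forming bond to be the slightly shorter of the two. The forecaster judged the position of the transition state to be central.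

The geometry comes first. The calculation places the saddle point at 2.12 Å for C3-C1 and 1.97 Å for N4-C1 at the transition state. For the electronic side of the same picture, the charges are IAO charges and the bond orders are of Wiberg's kind, in the IAO basis, at B3LYP-D3(BJ)/def2-SVP on the data set's geometries. The calculation gives a C3-C1 bond order of 0.33 at the transition state and an N4-C1 bond order of 0.42. The two bonds inside the ring that change their order show an N4-C8 bond order of 1.22 and a C8-C3 bond order of 1.27. On how far each of the two bonds to C1 has changed: C3-C1 has made 67% of its change in bond order, and N4-C1 has made 32% of its change in bond order. At the transition state, N4-C1 is less advanced than C3-C1. For the pair as a whole, on average the two forming and breaking bonds stand at 49% of their change in bond order at the transition state. The charges that the calculation gives are 0.28 e on C1, -0.51 e on N4 and -0.03 e on C3.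

The next question is how high the saddle point stands. On the convention: what follows is electronic energy at B3LYP-D3/TZVP in the gas phase wherever nothing else is named, with each barrier counted from the reactant as the data set optimised it on its own. The saddle point and the energies, at B3LYP-D3/TZVP, come from the RGD1 data set, which assigned the saddle point to this reaction with a trained classifier and reports no path followed from it at a DFT level; ours, on the data set's geometries, are the bond orders and charges, at B3LYP-D3(BJ)/def2-SVP. The data set lists this step in the opposite direction: the side told here as the reactant is the one that it lists as the product, and the barrier told here is counted from the data set's own energies of the saddle point and of that side. The calculation gives a barrier in electronic energy at B3LYP-D3/TZVP in the gas phase (above the reactant as the data set optimised it on its own) that comes to 54.7 kcal/mol. Between the two sides it gives a reaction energy in electronic energy at B3LYP-D3/TZVP in the gas phase (between the molecules of the two sides, each as the data set optimised it on its own) that comes to -10.9 kcal/mol. The way back has a 65.7 kcal/mol reverse barrier in electronic energy at B3LYP-D3/TZVP in the gas phase (above the product as the data set optimised it on its own).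

The verdicts come item by item. On the breaking bond: the blind forecast of 2.05 Å for C3-C1 at the transition state came out 0.07 Å too short, which counts as a hit. On the forming bond: the forecast of 1.95 Å for N4-C1 came out 0.02 Å too short, which counts as a hit. On the position of the transition state: the blind forecast that the transition state would be central holds: the transition state is central. On the barrier: the blind forecast of 38.0 kcal/mol for the barrier in electronic energy at B3LYP-D3/TZVP in the gas phase (above the reactant as the data set optimised it on its own) came out 16.7 kcal/mol too low.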